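Which bonds have to be made and broken in `CN(C)C(=O)[C:6]#[N+:2][S-:3].CC(C)(C)[C:8]#[CH:5]>>CN(C)C(=O)[c:6]1[n:2][s:3][cH:5][c:8]1C(C)(C)C`, and what barrier does this step carry?

As drawn, from left to right, this step is a 1,3-dipolar cycloaddition of a nitrile sulfide to an alkyne.

The bonds to be made are C6-C8 and S3-C5. No bond breaks outright, and two bonds that are triple as drawn, C6-N2 and C8-C5, become bonds of a new ring.

The nitrile sulfide `CN(C)C(=O)[C:6]#[N+:2][S-:3]` is neutral overall, with a formal positive charge on N2 and a formal negative charge on S3. Its reacting chain runs C6, N2, S3: C6 is triple-bonded to N2, N2 is singly bonded to S3, and S3 is terminal, with no other partner. Besides N2, C6 bears the carbonyl carbon of a dimethylamide group, and that group takes no part in the bond changes.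

The alkyne `[CH:5]#[C:8]C(C)(C)C` has C8 triple-bonded to C5. C5 is the terminal carbon and bears one hydrogen, while C8 bears a tert-butyl group.

Each end of the three-atom chain meets one alkyne carbon. C6 pairs with C8, the carbon with the tert-butyl group, and S3 pairs with C5, the carbon with the hydrogen.

The product `CN(C)C(=O)[c:6]1[n:2][s:3][cH:5][c:8]1C(C)(C)C` holds a new five-membered ring of C6, N2, S3, C5 and C8, and the formal charges are gone. S3 now links N2 and C5, and the dimethylamide group on C6 and the tert-butyl group on C8 stand on neighbouring ring atoms.

The geometries come from B3LYP-D3(BJ)/def2-SVP; the barriers, electronic energies in the gas phase, count from the separated molecules. 8.1 kcal/mol at B3LYP-D3(BJ)/def2-SVP, 11.6 kcal/mol at ωB97M-V/def2-TZVP: this step's barrier moves by +3.5 kcal/mol between the two. Its class, 298 steps computed alike, has a median of +3.9 kcal/mol for that change, with eight of ten from +3.2 kcal/mol to +5.3 kcal/mol: this step lies inside that span. The barrier at B3LYP-D3(BJ)/def2-SVP with the class's median added came within 1.4 kcal/mol of the barrier at ωB97M-V/def2-TZVP in eight of ten or more of these steps: allow for as much on a next step of the class. For this step too the sum came within the allowance: 12.0 kcal/mol, 0.4 kcal/mol from its barrier at ωB97M-V/def2-TZVP.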